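We write the step on the board and look at nothing else: `CO[B:9](OC)[CH2:4][C:7]#[C:1]c1ccncc1.[CH2:2]=[O:3]>>CO[B:9](OC)[O:3][CH2:2][C:1](c1ccncc1)=[C:7]=[CH2:4]`. At first sight the forecaster pictured a closed ring in which boron would act as a Lewis acid on O3 while C1 would attack C2.

As drawn, from left to right, this step is a propargylboration of an aldehyde, in which the far end of the triple bond takes the carbonyl carbon over a ring of six.

Partner A is `CO[B:9]([CH2:4][C:7]#[C:1]c1ccncc1)OC`, which bears C1, C4, C7 and B9, and partner B is `[CH2:2]=[O:3]`, which bears C2 and O3.

Let us read the drawing slowly. Boron carries two methoxy groups and the methylene carbon C4. C4 is joined to C7, C7 is joined to C1 by the triple bond, and C1 bears the pyridyl ring. On the other side stands formaldehyde, with C2 doubly bonded to O3. Two bonds form, C1-C2 and B9-O3, and one breaks, C4-B9. C7-C4 rises to a double bond, O3-C2 drops to a single bond, and the triple bond C1-C7 is drawn double in the product. Walking round the reacting atoms, we pass C1, C2, O3, B9, C4 and C7, a ring of six at the transition state.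

Next we turn to the height of the barrier. The forecaster reasoned that the two methoxy groups would temper the Lewis acidity of boron and raise the barrier. The forecaster argued that formaldehyde should still coordinate readily as a highly electrophilic carbonyl. It reasoned that the pyridyl ring should make C1 a somewhat weaker nucleophile. The forecaster thought that the same ring should stabilise the forming cumulated chain by conjugation. From these points the forecaster judged what the barrier above the complex should be.

The lengths came next in that reasoning. The forecaster reasoned that B9-O3 should be well developed because it starts as a dative contact. The forecaster expected C1-C2 to be still long at the saddle point. It judged that the new bonds would be partly made and the old one partly broken, and it concluded that the transition state should be central.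

Now we open the calculation and begin with the geometry. The saddle point carries a single imaginary frequency of 162i cm-1. C1-C2 makes up 82% of the stretching of the three forming and breaking bonds in the imaginary mode.

The optimised structure has a C1-C2 distance of 2.36 Å at the transition state, and the forecast of 2.25 Å for C1-C2 came out 0.11 Å too short, which counts as a hit.

For the contact between boron and oxygen, the calculation places a B9-O3 distance of 1.55 Å. The forecast of 1.70 Å for B9-O3 came out 0.15 Å too long, which counts as a hit.

Then comes the third of the bonds on our list, with a C4-B9 distance of 1.60 Å at the reactant end of the path and a C4-B9 distance of 1.77 Å at the transition state.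

How high is the climb to this structure? The level is M06-2X/def2-TZVP//B3LYP-D3(BJ)/def2-SVP in the gas phase and the energies are given in electronic energy, unless something else is named; a barrier is counted from the complex of the two partners. Keeping the structures of the saddle point and of the minima on both sides as B3LYP-D3(BJ)/def2-SVP gave them, the barrier in electronic energy above the complex of the two partners in the gas phase is 9.2 kcal/mol at B3LYP-D3(BJ)/def2-SVP, 9.1 kcal/mol at M06-2X/6-31G(d), 6.2 kcal/mol at PBE0-D3(BJ)/def2-SVP, 13.7 kcal/mol at ωB97X-D/def2-TZVP and 10.5 kcal/mol at M06-2X/def2-TZVP. The blind forecast of 14.0 kcal/mol for the barrier in electronic energy above the complex of the two partners at M06-2X/def2-TZVP//B3LYP-D3(BJ)/def2-SVP in the gas phase came out 3.5 kcal/mol too high.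

Let us also write down what the climb costs each partner. The electronic distortion energy of partner A at B3LYP-D3(BJ)/def2-SVP in the gas phase, 42.7 kcal/mol, is larger than that of partner B, 5.2 kcal/mol. Against that stands an electronic interaction energy of -47.1 kcal/mol between the two distorted partners at the transition state at B3LYP-D3(BJ)/def2-SVP in the gas phase. Over the path as a whole we have a reaction energy in electronic energy between the minima at the two ends of the path at M06-2X/def2-TZVP//B3LYP-D3(BJ)/def2-SVP in the gas phase that comes to -42.5 kcal/mol.

That leaves one question on the board: how far have the bonds come at the saddle point? By bond order is meant the Wiberg bond order in the IAO basis, by charge the IAO charge, at B3LYP-D3(BJ)/def2-SVP. In the calculation we find a bond order of 0.21 for C1-C2 at the transition state, a bond order of 0.68 for B9-O3 and a bond order of 0.65 for C4-B9. C1-C2 has covered 21% of the way to its product bond order, while B9-O3 has covered 61% of the way to its product bond order. C4-B9 has covered 29% of the way to its product bond order. B9-O3 is further along than C1-C2 at the transition state. On average the three forming and breaking bonds stand at 37% of their change in bond order at the transition state, with a synchronicity of 0.68 at the transition state. The blind forecast that the transition state would be central does not hold: this is an early transition state.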